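Problem: for `O[CH2:3][OH:6].C/[N:9]=[N:5]/N>>O[CH:3]=[O:6].C[NH:9][NH:5]N`, at B3LYP-D3(BJ)/def2-SVP in the gas phase, what is the barrier as electronic energy, counted from the separated molecules? How long is each forming or breaking bond at the transition state?

Solution: the drawn structures settle the bookkeeping. In `O[CH2:3][OH:6]` the carbon C3 carries H3, and the hydroxyl oxygen O6 carries H6. Both hydrogens go to the nitrogen-nitrogen double bond of `C/[N:9]=[N:5]/N`. C3-H3 breaks and H3-N9 forms. O6-H6 breaks and H6-N5 forms. C3-O6 rises to a double bond, and N5-N9 drops to a single bond. The reacting atoms C3, H3, N9, N5, H6 and O6 close a ring of six at the transition state.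

From the structures the forecaster expected a barrier typical of double hydrogen transfers to such nitrogen-nitrogen bonds, brought down somewhat by the amino group on N5 and the two oxygens on C3. The forecaster also reasoned that the polar hydroxyl bond should be stretched beyond its resting length at the saddle point, and that the new contact of H6 with nitrogen should be of intermediate length.

On the energy, the blind forecast of 29.0 kcal/mol for the barrier in electronic energy above the separated molecules came out 0.2 kcal/mol too high, which counts as a hit. On the new bond to H6, the blind forecast of 1.32 Å for H6-N5 at the transition state came out 0.06 Å too long, which counts as a hit. On the hydroxyl bond, the forecast of 1.16 Å for O6-H6 came out 0.06 Å too short, which counts as a hit. As for the character of the saddle point at this level, this is a central transition state, with a synchronicity of 0.98 at the transition state.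

To sum up, the barrier is 28.8 kcal/mol in electronic energy, counted from the separated reactants, at B3LYP-D3(BJ)/def2-SVP in the gas phase. At the saddle point H3-N9 is 1.31 Å, H6-N5 is 1.26 Å, C3-H3 is 1.37 Å and O6-H6 is 1.22 Å.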